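Two bonds have to be made in `O=C1CC[N+:4](=[CH2:5])[N-:7]1.CC/[CH:9]=[N:2]/C>>CC[C@@H:9]1[CH2:5][N:4]2CCC(=O)[N:7]2[N:2]1C`: C5-C9 forms and N7-N2 forms. Beside them, C5-N4 drops to a single bond, and C9-N2 drops to a single bond.

Take the partners one at a time. `[CH2:5]=[N+:4]1CCC(=O)[N-:7]1` is a five-membered ring that holds a carbonyl group and two adjacent nitrogens. Its ring nitrogen N4 carries the formal plus charge and a double bond to the methylene end C5, and its neighbour N7, bound to the carbonyl carbon, carries the formal minus charge. `CC/[CH:9]=[N:2]/C` is an open chain: C9 bears an ethyl group and a hydrogen and is joined by a double bond to N2, which bears a methyl group. With C5 bonded to C9 and N7 bonded to N2, the atoms C5, N4, N7, N2 and C9 close a new ring. The product `CC[C@@H:9]1[CH2:5][N:4]2CCC(=O)[N:7]2[N:2]1C` has two five-membered rings that share one nitrogen-nitrogen bond. N2 keeps its methyl group there, and C9 keeps its ethyl group.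

As drawn, from left to right, this step is a 1,3-dipolar cycloaddition of an azomethine imine to an imine. This way round is one of two ways in which these two partners could add; calculation alone does not settle which way such partners take in an experiment.

Now the path itself. What follows is electronic energy at B3LYP-D3(BJ)/def2-SVP in the gas phase, with each barrier counted from the complex of the two partners, wherever nothing else is named. By bond order is meant the Wiberg bond order in the IAO basis, by charge the IAO charge. C5 and C9 are the pair to look at, with N7 and N2 beside them. 2% into the stretch of the path in which the bonds change, the electronic energy at B3LYP-D3(BJ)/def2-SVP in the gas phase stands at 14.8 kcal/mol above the complex of the two partners; C5-C9 is 2.55 Å long (bond order 0.07), N7-N2 is 2.72 Å long (0.04).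

Where on the way does the transition state lie? The transition state comes at 40% of the stretch of the path in which the bonds change. Its shape is exo. How high does it stand? The climb to it comes out as a 28.5 kcal/mol barrier at B3LYP-D3(BJ)/def2-SVP in the gas phase, in electronic energy, above the complex of the two partners. Beside that figure stands a 32.6 kcal/mol barrier at ωB97M-V/def2-TZVP//B3LYP-D3(BJ)/def2-SVP in the gas phase, in electronic energy, above the complex of the two partners.

How far have the two forming bonds come at that point? At the transition state the two forming bonds stand, on average, at 42% of their change in bond order; under 40% counts as early and over 60% as late, so it is central; the per cent of the stretch measures something else, the place on the way. Which of them, C5-C9 or N7-N2, has come further? At the transition state, C5-C9 is further along than N7-N2.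

Do the two bonds change together or one after the other? Along the path N7-N2 lags behind C5-C9. Read along the stretch, C5-C9 reaches half of its change at 37% of the stretch of the path in which the bonds change, and N7-N2 reaches half of its change at 64% of that stretch. In the calculation, along the path the bonds change in one stage.

N7 and N2 are the pair to look at now, with C5 and C9 beside them. 97% into the stretch of the path in which the bonds change, the electronic energy at B3LYP-D3(BJ)/def2-SVP in the gas phase stands at 13.0 kcal/mol above the complex of the two partners; C5-C9 is 1.55 Å long (bond order 0.96), N7-N2 is 1.56 Å long (0.88). The point at 97% of that stretch is not the path's end: its energy stands 14.7 kcal/mol above the minimum at the product end of the path. Across the step, the calculation finds a -1.7 kcal/mol reaction energy at B3LYP-D3(BJ)/def2-SVP in the gas phase, in electronic energy, between the minima at the two ends of the path.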